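In `C[B:4](C)[C@@H:2]1[CH:8]=[CH:3][CH:9]=[C:1]1C(F)F>>C[B:4](C)[C@H:8]1[CH:2]=[C:1](C(F)F)[CH:9]=[CH:3]1` one bond has to be made, B4-C8, and one has to be broken, B4-C2. The step drawn here, read from left to right, is a [1,5]-sigmatropic shift of a boryl group around a cyclopentadiene ring.

The reactant, `C[B:4](C)[C@@H:2]1[CH:8]=[CH:3][CH:9]=[C:1]1C(F)F`, is a five-membered carbon ring with two double bonds. Its one saturated ring carbon is C2, which bears a hydrogen and the boryl group. The boron atom of that group, B4, carries two methyl groups besides its bond to the ring. Going round the ring from C2, one meets C8, C3, C9 and C1, and C1 is bonded back to C2. The double bonds are C8-C3 and C9-C1, and the single bond C3-C9 stands between them. C8, C3 and C9 each bear one hydrogen. C1 bears the difluoromethyl group and no hydrogen. C2 therefore has two different ring neighbours, and the boron atom ends up on the one that bears a hydrogen, C8.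

The move of the boryl group is coupled to changes in four ring bonds. C2-C1 rises to a double bond, and so does C3-C9. C8-C3 drops to a single bond, and so does C9-C1. The fifth ring bond is single on both sides. In the product, `C[B:4](C)[C@@H:8]1[CH:3]=[CH:9][C:1](C(F)F)=[CH:2]1`, C8 is the saturated ring carbon, with a hydrogen and the boryl group. The carbon bearing the difluoromethyl group now stands one ring atom away from the carbon bearing boron, where the two were neighbours in the reactant.

The geometries come from B3LYP-D3(BJ)/def2-SVP; the barriers, electronic energies in the gas phase, count from the reactant at its lowest located minimum. At B3LYP-D3(BJ)/def2-SVP this step's barrier is 7.1 kcal/mol, at ωB97M-V/def2-TZVP 5.8 kcal/mol: a move by -1.3 kcal/mol. The 44 steps of its class computed alike show -1.2 kcal/mol in the median for that change, eight of ten between -2.3 kcal/mol and -0.5 kcal/mol: this step lies inside that span. For a next step of this class computed alike: add the class's median to the barrier at B3LYP-D3(BJ)/def2-SVP and allow for 1.1 kcal/mol: in eight of ten or more of these steps the sum lay that near the barrier at ωB97M-V/def2-TZVP. This step's own sum, 5.9 kcal/mol, misses its barrier at ωB97M-V/def2-TZVP by 0.1 kcal/mol: within the allowance; without the median added the miss is 1.3 kcal/mol; this step is one of the 44 steps counted.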